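The ring of `O=[C:6]1[O:2][CH2:3][CH:4]=[CH:7][C@H:9]1C1CC1` has six atoms: C6, O2, C3, C4, C7 and C9. C6 is the carbonyl carbon of the cyclic ester, and O2 is the ring oxygen of that ester group. O2 is bonded on its other side to the methylene carbon C3. C9 carries the cyclopropyl group and stands between C6 and the alkene carbon C7. The ring double bond joins C7 and C4.

Which bonds have to change on the way to the products? The products are carbon dioxide and the diene `[CH2:3]=[CH:4]/[CH:7]=[CH:9]/C1CC1`, so C9-C6 breaks and C3-O2 breaks. C9-C7 rises to a double bond, as does C4-C3, and C7-C4 drops to a single bond. O2-C6 rises to a double bond in the carbon dioxide. The cyclopropyl group stays on C9 and ends up at one end of the diene.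

On which structures do the energies of this step rest? The saddle point and the minima on both sides were optimised at B3LYP-D3(BJ)/def2-SVP. Every other level here is a single point on those geometries. What follows is electronic energy at B3LYP-D3(BJ)/def2-SVP in the gas phase wherever nothing else is named, with each barrier counted from the reactant at its lowest located minimum.

What does M06-2X/def2-TZVP do to the barrier of this step? Set against B3LYP-D3(BJ)/def2-SVP, M06-2X/def2-TZVP//B3LYP-D3(BJ)/def2-SVP raises the barrier, counted from the reactant at its lowest located minimum, by 6.6 kcal/mol, both in electronic energy in the gas phase.

And what does ωB97X-D/def2-TZVP do to it? Set against B3LYP-D3(BJ)/def2-SVP, ωB97X-D/def2-TZVP//B3LYP-D3(BJ)/def2-SVP raises the barrier, counted from the reactant at its lowest located minimum, by 4.9 kcal/mol, both in electronic energy in the gas phase.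

How high, then, is the barrier that the ring has to pass to lose carbon dioxide? Taking the levels in the same order, the calculation arrives at a barrier of 45.4 kcal/mol in electronic energy above the reactant at its lowest located minimum at M06-2X/def2-TZVP//B3LYP-D3(BJ)/def2-SVP in the gas phase. The next level has a barrier of 43.7 kcal/mol in electronic energy above the reactant at its lowest located minimum at ωB97X-D/def2-TZVP//B3LYP-D3(BJ)/def2-SVP in the gas phase. The level of the geometries themselves gives a barrier of 38.8 kcal/mol in electronic energy above the reactant at its lowest located minimum at B3LYP-D3(BJ)/def2-SVP in the gas phase.

What remains is the energy of the whole change, from the ring to carbon dioxide and the diene. Here the computed result is a reaction energy in electronic energy between the separate, relaxed molecules of the two sides at M06-2X/def2-TZVP//B3LYP-D3(BJ)/def2-SVP in the gas phase that comes to -2.5 kcal/mol. The second single-point level yields a reaction energy in electronic energy between the separate, relaxed molecules of the two sides at ωB97X-D/def2-TZVP//B3LYP-D3(BJ)/def2-SVP in the gas phase that comes to -4.5 kcal/mol. The level of the geometries yields a reaction energy in electronic energy between the separate, relaxed molecules of the two sides at B3LYP-D3(BJ)/def2-SVP in the gas phase that comes to -2.4 kcal/mol.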